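`CS[C:2]1=[CH:4][C@H:10]2[C:6](C(F)(F)F)=[CH:3][C@@H:8]1[C:9](=O)[O:11]2>>O=[C:9]=[O:11].CS[c:2]1[cH:8][cH:3][c:6](C(F)(F)F)[cH:10][cH:4]1`

`CS[C:2]1=[CH:4][C@@H:10]2[C:6](c3ccccc3)=[CH:3][C@H:8]1[C:9](=O)[O:11]2>>O=[C:9]=[O:11].CS[c:2]1[cH:8][cH:3][c:6](-c2ccccc2)[cH:10][cH:4]1`

Taken from left to right as drawn, each of the two reactions is a retro-Diels-Alder loss of carbon dioxide from the bicyclic adduct of a 2-pyrone and an alkyne.

The trifluoromethyl member and the phenyl member share one core: a six-membered carbon ring of C2, C4, C10, C6, C3 and C8, bridged across C8 and C10 by a lactone link made of C9, with its carbonyl oxygen, and O11. A methylthio group stands on C2 in both. The left-hand side of each member is this one bicyclic molecule. The right-hand side of each holds two molecules: carbon dioxide and a benzene ring with two substituents para to each other.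

The bond changes are the same for both members. C8-C9 breaks and C10-O11 breaks. No two atoms that stand apart on the left become bonded on the right. O11-C9 rises to a double bond in carbon dioxide. The left-hand ring has its double bonds at C2-C4 and C3-C6; in the benzene ring of the right-hand side, C8-C2, C8-C3, C6-C10 and C10-C4 gain double-bond character.

The one group that differs is on C6: a trifluoromethyl group in one member, a phenyl group in the other. On the left, C6 is a doubly bonded ring carbon next to C10, which carries the bond to O11, and two bonds from C8, which carries the bond to C9. On the right, the group sits on the same carbon, next to C10 and para to the methylthio group.

Two reaction energies within 1.0 kcal/mol of each other are too close to call; otherwise the more negative one is named as the lower; reactants and products keep their gas-phase structures, and the solvent model is applied to these in a single-point calculation; neither the kind of energy nor the level changes: each number is an electronic reaction energy at B3LYP-D3(BJ)/def2-SVP; both reaction energies are defined alike: the difference between the separate, relaxed molecules of the two sides, with the left-hand side subtracted.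

Taken in the gas phase, the reaction energy is -48.0 kcal/mol in the trifluoromethyl member's case and -45.7 kcal/mol in the phenyl member's: a difference of 2.3 kcal/mol, and the trifluoromethyl member lies lower.

The trifluoromethyl member's reaction energy in a conductor-like polarizable continuum model of acetonitrile amounts to -45.6 kcal/mol, the phenyl member's to -43.2 kcal/mol: a difference of 2.4 kcal/mol, and the trifluoromethyl member lies lower.

The difference, the phenyl member's reaction energy less the trifluoromethyl member's, is what a formal exchange would cost or give: the phenyl member's reaction forwards together with the trifluoromethyl member's backwards.

On going from the gas phase to the conductor-like model of acetonitrile the reaction energy of the trifluoromethyl member shifts by +2.4 kcal/mol, the one of the phenyl member by +2.5 kcal/mol; the difference reads +2.3 kcal/mol in the gas phase and +2.4 kcal/mol in the conductor-like model of acetonitrile and so changes by 0.1 kcal/mol.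

For 329 counted pairs from 247 reactions of the class, the median shift of a reaction energy is 3.1 kcal/mol in size, the median change of a difference 0.3 kcal/mol; eight in ten differences change by 0.5 kcal/mol or less; for the 250 pairs that can be ranked in the gas phase, the ranking in the conductor-like model of acetonitrile is the same in 237, reversed in none and too close to call in 13; this pair was itself counted for the class.

Given a further pair from this class, take the difference in the conductor-like model of acetonitrile to be its value in the gas phase: within 0.5 kcal/mol of that value eight times out of ten; of the 250 ranked pairs the ranking survives in 237; a difference changes by 0.3 kcal/mol in the median, a reaction energy on its own shifts by 3.1 kcal/mol: at least twice as much; agreement between the two settings is counted; the accuracy of the continuum model is a separate matter.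

Carried over unchanged, this pair's difference would be off by 0.1 kcal/mol, within the 0.5 kcal/mol allowed; the trifluoromethyl member stays the lower member, in the gas phase and in the conductor-like model of acetonitrile.

How often such an estimate holds was counted on some computed cases of the class; for further cases it may hold less often.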